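The rings of this molecule are a cyclopropane, an oxadiazole and a pair of methylphenyl rings, and they all hang from a single amide nitrogen or its carbonyl carbon. `o1[c:5]([CH2:4][N:2]([C:6](=[O:7])COc2ccc(cc2)C)[CH:1]2CC2)[n:3]c(n1)-c1ccc(cc1)C` The carbonyl carbon C6 bears O7 and a methylene whose ether oxygen leads to the first methylphenyl ring. N2 bears C6, the cyclopropane carbon C1 and the methylene C4. C4 is bonded to C5 of the oxadiazole, whose ring nitrogen N3 is also bonded to C5, and the second methylphenyl ring sits on the opposite carbon of that ring. The motion is a turn around the carbon-nitrogen bond of a tertiary amide. The drawing leaves several questions open. Which substituent of N2 holds the side of O7 at each end? How far does C6-N2 stretch on the way? What happens to the shape at N2? Does the oxadiazole arm stay still? What does the passage cost? The source of the structures and energies is a neural network potential named OrbMol v2. The geometry comes first. The side of O7 is held by C4 in the form it leaves and by C1 in the form it reaches. The torsion O7-C6-N2-C4 passes from about -15° in the form it leaves to 61° at the saddle point and to about 165° in the form it reaches. The torsion O7-C6-N2-C1 reads -67° in the transition structure, against about -165° in the form it leaves and about 5° in the form it reaches. At the saddle point C4 and C1 straddle the carbonyl plane and lean toward O7. At the transition state C6-N2 stands at 1.45 Å; it is 1.38 Å in the form it leaves and 1.38 Å in the form it reaches. At the transition state C6-O7 is 1.20 Å; it is 1.21 Å in the form it leaves and 1.21 Å in the form it reaches. In the form it leaves the angle sum at N2 is 353°, at the saddle point about 335°, in the form it reaches 356°. The group joined through C4-C5 turns as well: the dihedral angle N2-C4-C5-N3 goes from about -15° in the form it leaves to -70° at the saddle and to about -85° in the form it reaches. The energies complete the answer. The scale is gas-phase electronic energy, from the starting form. The passage from the first minimum requires a barrier of 15.0 kcal/mol. The barrier belongs to a single initial conformer. The second minimum sits 3.3 kcal/mol above the first. The potential mimics ωB97M-V/def2-TZVPD. The second form then faces a return barrier of 11.7 kcal/mol. Only one of the two paths over the top was followed.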